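Start with what the drawing gives away. The step is written as `CCC[C:2]#[N+:8][CH-:6][C:3](C#N)=[CH2:4]>>CCC[C:2]1=[N:8][CH:6]=[C:3](C#N)[CH2:4]1`. C2 carries a propyl chain and sits in a triple bond to the positively charged N8. The negatively charged C6 stands on the other side of N8 and carries one hydrogen. C3, the next atom along, bears the cyano group, and its double bond runs out to C4, a methylene end. C2-C4 forms, joining the carbon with the propyl chain to that methylene end. The drawn product `CCC[C:2]1=[N:8][CH:6]=[C:3](C#N)[CH2:4]1` has a five-membered ring. In the drawing, C6-C3 rises to a double bond, C3-C4 drops to a single bond, and C2-N8 drops to a double bond.

The step drawn here, read from left to right, is a 1,5-electrocyclisation of a C-vinyl nitrile ylide.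

How high is the barrier to forming C2-C4, and how far does that figure move when the kind of energy, the method or the surroundings change? The setting, unless another is named: electronic energy, ωB97M-V/def2-TZVP//B3LYP-D3(BJ)/def2-SVP, the gas phase, with a barrier measured from the reactant at its lowest located minimum. For this step, the calculation gives a 9.7 kcal/mol barrier in electronic energy above the reactant at its lowest located minimum at ωB97M-V/def2-TZVP//B3LYP-D3(BJ)/def2-SVP in the gas phase.

Now the vibrations enter. Zero-point energy comes in with a 9.2 kcal/mol barrier in electronic energy with zero-point energy above the reactant at its lowest located minimum at ωB97M-V/def2-TZVP//B3LYP-D3(BJ)/def2-SVP in the gas phase. Going from electronic energy to electronic energy with zero-point energy at B3LYP-D3(BJ)/def2-SVP in the gas phase moves the barrier, counted from the reactant at its lowest located minimum, by 0.5 kcal/mol: the two values count as about the same. Enthalpy comes to an 8.7 kcal/mol barrier in enthalpy above the reactant at its lowest located minimum at ωB97M-V/def2-TZVP//B3LYP-D3(BJ)/def2-SVP in the gas phase. Going from electronic energy to enthalpy at B3LYP-D3(BJ)/def2-SVP in the gas phase moves the barrier, counted from the reactant at its lowest located minimum, by 1.0 kcal/mol: the two values count as about the same. Free energy gives a 10.0 kcal/mol barrier in free energy (harmonic, 1 atm) above the reactant at its lowest located minimum at ωB97M-V/def2-TZVP//B3LYP-D3(BJ)/def2-SVP in the gas phase. Going from electronic energy to free energy (harmonic, 1 atm) at B3LYP-D3(BJ)/def2-SVP in the gas phase moves the barrier, counted from the reactant at its lowest located minimum, by 0.3 kcal/mol: the two values count as about the same. A separate treatment of the low modes gives a 9.8 kcal/mol barrier in free energy (low modes after Grimme, 1 atm) above the reactant at its lowest located minimum at ωB97M-V/def2-TZVP//B3LYP-D3(BJ)/def2-SVP in the gas phase. Going from electronic energy to free energy (low modes after Grimme, 1 atm) at B3LYP-D3(BJ)/def2-SVP in the gas phase moves the barrier, counted from the reactant at its lowest located minimum, by 0.1 kcal/mol: the two values count as about the same.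

A standard state is the agreed pressure or concentration at which a dissolved species is assigned its free energy. Changing that reference gives a 10.0 kcal/mol barrier in free energy (harmonic, 1 M) above the reactant at its lowest located minimum at ωB97M-V/def2-TZVP//B3LYP-D3(BJ)/def2-SVP in the gas phase. With the low modes treated separately, the result is a 9.8 kcal/mol barrier in free energy (low modes after Grimme, 1 M) above the reactant at its lowest located minimum at ωB97M-V/def2-TZVP//B3LYP-D3(BJ)/def2-SVP in the gas phase.

What happens when the structures stay put and only the method changes? With the saddle point and the minima on both sides kept as optimised at B3LYP-D3(BJ)/def2-SVP, the barrier in electronic energy above the reactant at its lowest located minimum in the gas phase comes to 13.4 kcal/mol at B3LYP-D3(BJ)/def2-SVP, 12.1 kcal/mol at M06-2X/6-311+G(d,p), 12.6 kcal/mol at M06-2X/def2-TZVP, 11.3 kcal/mol at ωB97X-D/def2-TZVP and 9.7 kcal/mol at ωB97M-V/def2-TZVP. Each of these can be set against the method that produced the geometries. In electronic energy in the gas phase, the change from B3LYP-D3(BJ)/def2-SVP to M06-2X/6-311+G(d,p)//B3LYP-D3(BJ)/def2-SVP lowers the barrier, counted from the reactant at its lowest located minimum, by 1.3 kcal/mol. Likewise, in electronic energy in the gas phase, the change from B3LYP-D3(BJ)/def2-SVP to M06-2X/def2-TZVP//B3LYP-D3(BJ)/def2-SVP moves the barrier, counted from the reactant at its lowest located minimum, by 0.8 kcal/mol: the two values count as about the same. The third comparison runs the same way: in electronic energy in the gas phase, the change from B3LYP-D3(BJ)/def2-SVP to ωB97X-D/def2-TZVP//B3LYP-D3(BJ)/def2-SVP lowers the barrier, counted from the reactant at its lowest located minimum, by 2.1 kcal/mol.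

Last come the surroundings, with four continuum treatments to read. The barrier, counted from the reactant at its lowest located minimum, falls by 1.4 kcal/mol on the way from the gas phase into a conductor-like polarizable continuum model of acetonitrile, at B3LYP-D3(BJ)/def2-SVP, in electronic energy. With the second treatment, the barrier, counted from the reactant at its lowest located minimum, falls by 1.4 kcal/mol on the way from the gas phase into the SMD (solvation model based on density) continuum model of acetonitrile, at B3LYP-D3(BJ)/def2-SVP, in electronic energy. Turning to the other solvent, the barrier, counted from the reactant at its lowest located minimum, moves by 0.8 kcal/mol on the way from the gas phase into a conductor-like polarizable continuum model of toluene, at B3LYP-D3(BJ)/def2-SVP, in electronic energy: the two values count as about the same. The remaining treatment has it that the barrier, counted from the reactant at its lowest located minimum, moves by 0.4 kcal/mol on the way from the gas phase into the SMD (solvation model based on density) continuum model of toluene, at B3LYP-D3(BJ)/def2-SVP, in electronic energy: the two values count as about the same.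

Where does the step lead? The step has a -43.8 kcal/mol reaction energy in electronic energy between the minima at the two ends of the path at B3LYP-D3(BJ)/def2-SVP in the gas phase. The path shows a -52.1 kcal/mol reaction energy in electronic energy between the minima at the two ends of the path at ωB97M-V/def2-TZVP//B3LYP-D3(BJ)/def2-SVP in the gas phase.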